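Student: How high is the barrier of this reaction, and what was there to go on before the calculation is done?

Tutor: Start with the drawing. The reactant is `C[CH:9](C)[N:7]1C[CH2:8]1`. It has a ring of three atoms: the nitrogen N7, the carbon C8 and one further carbon. Outside the ring, N7 is bonded to C9, and C9 holds two methyl groups and the hydrogen H9. The ring carbon C8 holds the hydrogen H8.

Now the products, `C[C:9](C)=[N+:7]1C[CH-:8]1` and `[H][H]`. The ring is still closed. The hydrogen molecule is made of H9 and H8, so H9-H8 forms, while C9-H9 breaks and C8-H8 breaks. In the drawn product C9-N7 rises to a double bond, N7 is drawn with a positive formal charge, and C8, now short of one hydrogen, is drawn with a negative one. The two hydrogens leave from carbons that are both attached to N7.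

How high is the climb to the saddle point? A word on conventions comes before that: unless something else is named, an energy here is an electronic energy at ωB97M-V/def2-TZVP on geometries from B3LYP-D3(BJ)/def2-SVP in the gas phase, and a barrier is counted from the minimum at the reactant end of the path. For this reaction the computed path shows a barrier of 87.0 kcal/mol in electronic energy above the minimum at the reactant end of the path at ωB97M-V/def2-TZVP//B3LYP-D3(BJ)/def2-SVP in the gas phase. And where does the path end? The product side gives a reaction energy of 75.9 kcal/mol in electronic energy between the minima at the two ends of the path at ωB97M-V/def2-TZVP//B3LYP-D3(BJ)/def2-SVP in the gas phase. As for where the saddle point lies along the way, the transition state is late.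

Now your second question: what was there to go on beforehand? For that we need a group of reactions with the same bond changes.

The class is defined by the bonds that form, break and change their bond order (H9-H8 forms, C8-H8 and C9-H9 break, and C9-N7 changes its bond order), by one reactant molecule and by the data set of Grambow, Pattanaik and Green, computed anew at B3LYP-D3(BJ)/def2-SVP; nothing else is shared by rule. The numbers of the class are counted over 35 of the reactions of this class from the data set of Grambow, Pattanaik and Green that we have computed anew, each with a path of our own that joins its two ends.

The anchor from that group is a median barrier of the class of 89.1 kcal/mol in electronic energy above the minimum at the reactant end of the path. Applied to our case, the class card's estimate of 89.1 kcal/mol for the barrier in electronic energy above the minimum at the reactant end of the path at ωB97M-V/def2-TZVP//B3LYP-D3(BJ)/def2-SVP in the gas phase, made without this reaction, came out 2.1 kcal/mol too high. How reliable is this way of estimating across the group itself? The test gives a mean absolute error of 5.1 kcal/mol for the card's own estimate of the barrier in electronic energy (the median of the other members), each member left out in turn, and for 49% of the members the left-out estimate lies within two kcal/mol of the calculated barrier.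

The same approach can be tried on the geometry of the saddle point, bond by bond. Take the new bond between the two hydrogens. Among the counted reactions there is a 10th-percentile H9-H8 length of 0.88 Å at the transition states of the class and a 90th-percentile H9-H8 length of 0.93 Å. For our reaction, the class card's estimate of 0.90 Å for H9-H8 at the transition state, made without this reaction, came out exactly right; the optimised saddle point has H9-H8 measuring 0.90 Å at the transition state.

What about the two breaking bonds? The group shows a 90th-percentile C8-H8 length of 2.01 Å at the transition states of the class and a 10th-percentile C9-H9 length of 1.67 Å. On the ring side, the class card's estimate of 1.89 Å for C8-H8 at the transition state, made without this reaction, came out 0.24 Å too long. On the side of the exocyclic carbon, the class card's estimate of 1.72 Å for C9-H9 at the transition state, made without this reaction, came out 0.32 Å too short. Which of the two is stretched further in our own saddle point? In the optimised geometry, C9-H9 at the transition state, 2.04 Å, is longer than C8-H8, 1.65 Å.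

A length alone does not tell how far a bond has changed, and for that, by bond order is meant the Wiberg bond order in the IAO basis, at B3LYP-D3(BJ)/def2-SVP. Judged in this way, at the transition state, C8-H8 and H9-H8 are about equally far along.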